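`C[C@:1](C(N)=O)([CH2:5][CH:6]=[CH2:2])[CH:3]=[CH2:4]`

Two bonds carry the change: C2-C4 forms and C5-C1 breaks. In the reactant `C[C@:1](C(N)=O)([CH2:5][CH:6]=[CH2:2])[CH:3]=[CH2:4]`, C1 is a quaternary carbon that bears a methyl group, the primary amide group, the vinyl group C3-C4 and the allyl chain that runs through C5 and C6 to C2. The product is `C/[C:1](C(N)=O)=[CH:3]/[CH2:4][CH2:2][CH:6]=[CH2:5]`.

What happens to the bonds that lie between the two? As drawn, C6-C5 rises to a double bond and C1-C3 rises to a double bond, while C2-C6 drops to a single bond and C3-C4 drops to a single bond. The amide group and the methyl group stay on C1 throughout.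

What shape does the saddle point take? There the reacting atoms form a ring of six atoms, in a chair shape, with the amide carbonyl group s-cis to the developing C1-C3 double bond. The saddle point and the minima on both sides of it were optimised at B3LYP-D3(BJ)/def2-SVP in the gas phase; each further level is a single point on those structures.

How is the height counted? In what comes next, barriers are counted from the reactant at its lowest located minimum; unless something else is named they are given in electronic energy, in the gas phase, at B3LYP-D3(BJ)/def2-SVP.

How does the barrier differ at each of the other levels? Take those with the name nearest to the geometry's own to begin with. With the other basis set alone, in electronic energy in the gas phase, the change from B3LYP-D3(BJ)/def2-SVP to B3LYP-D3(BJ)/6-31G(d)//B3LYP-D3(BJ)/def2-SVP moves the barrier, counted from the reactant at its lowest located minimum, by 0.6 kcal/mol, which counts as about the same. Without the dispersion term in the name as well, in electronic energy in the gas phase, the change from B3LYP-D3(BJ)/def2-SVP to B3LYP/6-31G(d)//B3LYP-D3(BJ)/def2-SVP raises the barrier, counted from the reactant at its lowest located minimum, by 1.8 kcal/mol.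

And the three levels of the second family of names? Here, in electronic energy in the gas phase, the change from B3LYP-D3(BJ)/def2-SVP to M06-2X/6-31G(d)//B3LYP-D3(BJ)/def2-SVP raises the barrier, counted from the reactant at its lowest located minimum, by 4.5 kcal/mol. Next in the row of basis sets, in electronic energy in the gas phase, the change from B3LYP-D3(BJ)/def2-SVP to M06-2X/6-311+G(d,p)//B3LYP-D3(BJ)/def2-SVP raises the barrier, counted from the reactant at its lowest located minimum, by 5.0 kcal/mol. For the remaining one, in electronic energy in the gas phase, the change from B3LYP-D3(BJ)/def2-SVP to M06-2X/def2-TZVP//B3LYP-D3(BJ)/def2-SVP raises the barrier, counted from the reactant at its lowest located minimum, by 5.2 kcal/mol.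

How high, then, is the barrier itself? At the geometry's own level the calculation finds a barrier of 28.4 kcal/mol in electronic energy above the reactant at its lowest located minimum at B3LYP-D3(BJ)/def2-SVP in the gas phase. The single point next in the order yields a barrier of 27.8 kcal/mol in electronic energy above the reactant at its lowest located minimum at B3LYP-D3(BJ)/6-31G(d)//B3LYP-D3(BJ)/def2-SVP in the gas phase. After it stands a barrier of 30.2 kcal/mol in electronic energy above the reactant at its lowest located minimum at B3LYP/6-31G(d)//B3LYP-D3(BJ)/def2-SVP in the gas phase. The second family opens with a barrier of 32.9 kcal/mol in electronic energy above the reactant at its lowest located minimum at M06-2X/6-31G(d)//B3LYP-D3(BJ)/def2-SVP in the gas phase. Then comes a barrier of 33.4 kcal/mol in electronic energy above the reactant at its lowest located minimum at M06-2X/6-311+G(d,p)//B3LYP-D3(BJ)/def2-SVP in the gas phase. The row closes with a barrier of 33.6 kcal/mol in electronic energy above the reactant at its lowest located minimum at M06-2X/def2-TZVP//B3LYP-D3(BJ)/def2-SVP in the gas phase.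

Where does the product lie against the reactant? The optimised structures have a reaction energy of -4.2 kcal/mol in electronic energy between the separate, relaxed molecules of the two sides at B3LYP-D3(BJ)/def2-SVP in the gas phase. The single points bring a reaction energy of -4.8 kcal/mol in electronic energy between the separate, relaxed molecules of the two sides at B3LYP-D3(BJ)/6-31G(d)//B3LYP-D3(BJ)/def2-SVP in the gas phase and a reaction energy of -7.0 kcal/mol in electronic energy between the separate, relaxed molecules of the two sides at B3LYP/6-31G(d)//B3LYP-D3(BJ)/def2-SVP in the gas phase. For the other three levels the computed values are a reaction energy of -2.9 kcal/mol in electronic energy between the separate, relaxed molecules of the two sides at M06-2X/6-31G(d)//B3LYP-D3(BJ)/def2-SVP in the gas phase, a reaction energy of -1.4 kcal/mol in electronic energy between the separate, relaxed molecules of the two sides at M06-2X/6-311+G(d,p)//B3LYP-D3(BJ)/def2-SVP in the gas phase and a reaction energy of -2.0 kcal/mol in electronic energy between the separate, relaxed molecules of the two sides at M06-2X/def2-TZVP//B3LYP-D3(BJ)/def2-SVP in the gas phase.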